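`N/[C:6](=[CH:5]/O)[CH2:2][C:1](=O)O`

Both reactions move the same group along the same skeleton. In each, a carboxyl carbon, C1, leaves the methylene carbon C2 and becomes attached to C5, the hydroxyl-bearing end of the carbon-carbon double bond between C5 and C6. Read from the drawn structures, C1-C5 forms and C2-C1 breaks, while the double bond passes from one side of C6 to the other, leaving C2 as a terminal methylene end. The reacting atoms C1, C2, C6 and C5 form a ring of four atoms at the transition state in both cases. C6 carries an amino group throughout.

The hydrogen member is `N/[C:6](=[CH:5]/O)[CH2:2][C:1](=O)O>>N[C:6]([CH:5](O)[C:1](=O)O)=[CH2:2]` and the amino member is `N/[C:5](O)=[C:6](\N)[CH2:2][C:1](=O)O>>N[C:5](O)([C:1](=O)O)[C:6](N)=[CH2:2]`. The one change is the group on C5: a hydrogen atom in the former, a second amino group in the latter. This position is itself a reacting atom, the one that receives the new bond to C1. What does the exchange do to the height of the barrier? How does the bond that ends at the changed atom respond, and how the one that is given up at the other side of the ring? What charge sits on C5 when the carboxyl carbon arrives?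

For the energies a convention is needed: energies are given in electronic energy at ωB97M-V/def2-TZVP//B3LYP-D3(BJ)/def2-SVP in the gas phase, unless something else is named, and a barrier is counted from the minimum at the reactant end of the path. The computed result is that from the hydrogen member to the amino member the barrier in electronic energy above the minimum at the reactant end of the path at ωB97M-V/def2-TZVP//B3LYP-D3(BJ)/def2-SVP in the gas phase goes down by 5.6 kcal/mol, from 56.9 kcal/mol to 51.3 kcal/mol.

The transition states are taken next, and here the bond orders are of Wiberg's kind, in the IAO basis and the charges are IAO charges, at B3LYP-D3(BJ)/def2-SVP. The group stands on C5. The bond to ask about at the outset is C1-C5, set against its counterpart C2-C1. In the optimised saddle points, at the transition state of the hydrogen member, C2-C1 is less advanced than C1-C5, and at the transition state of the amino member, C1-C5 is further along than C2-C1. Side by side, the two members are about the same in the share of its change in bond order that C1-C5 has made, the share of its change in bond order that C2-C1 has made and the charge on C2, all at the transition state. As for the place along the path, the transition state is central in both members.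

The charges on the two atoms that become joined come next. On the substituted carbon, the charge on C5 at the transition state of the hydrogen member, 0.00 e, is more negative than that at the transition state of the amino member, 0.24 e. The migrating carbon carries a charge of 0.46 e on C1 at the transition state of the hydrogen member and a charge of 0.44 e on C1 at the transition state of the amino member.

Where does each step end? For the two products, `C=C(N)C(O)C(=O)O` and `C=C(N)C(N)(O)C(=O)O`, the calculation finds that the reaction energy in electronic energy between the minima at the two ends of the path at ωB97M-V/def2-TZVP//B3LYP-D3(BJ)/def2-SVP in the gas phase for the amino member, 5.5 kcal/mol, is higher than that for the hydrogen member, -0.1 kcal/mol.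

How does each barrier come out at the level of the geometries themselves? The hydrogen member has a 59.3 kcal/mol barrier in electronic energy above the minimum at the reactant end of the path at B3LYP-D3(BJ)/def2-SVP in the gas phase for the hydrogen member. The amino member has a 53.7 kcal/mol barrier in electronic energy above the minimum at the reactant end of the path at B3LYP-D3(BJ)/def2-SVP in the gas phase for the amino member.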